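Let me start with what the forecaster had in hand, and what it lacked. It saw the two drawn structures, the list of bonds that change, and the method that was to be applied. It saw no computed energy, no length, no bond order. You are in the same position for the next minute, so look at the reactant `C[C:6]([OH:4])([C:8](=O)O)[C:9](CO)=[O:3]` and the product `C[C:6](=[O:4])[C:9](CO)([OH:3])[C:8](=O)O`.

What can you read off the drawing? C6 carries a methyl group, the hydroxyl oxygen O4 with H4, and the carboxyl carbon C8. Its neighbour C9 is a ketone carbon with oxygen O3 and a hydroxymethyl group. In the product the carboxyl group stands on C9. C6-C8 breaks and C8-C9 forms. The proton moves as well: O4-H4 breaks and O3-H4 forms. C6-O4 rises to a double bond, and C9-O3 drops to a single bond. Alcohol and ketone have changed places, and nothing is added or lost.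

How did the forecaster get from there to its guesses? The forecaster pictured C8 bridging C6 and C9 while H4 bridged the two oxygens across a tight ring. It reasoned that both bridges would be costly with no catalyst and no medium to help, and it expected the barrier to reflect that. The forecaster judged reactant and product to be close in energy, since both are tertiary hydroxy ketones bearing a carboxyl group. The forecaster concluded that the transition state should be central. C6-C8 was expected to be stretched, and the proton was expected to sit roughly midway between O4 and O3.

Now to the calculation, and geometry comes ahead of energy. Where is the migrating carbon at the saddle point? The optimised structure has a C6-C8 distance of 2.14 Å at the transition state, against a C6-C8 distance of 1.55 Å at the reactant end of the path. On that length, the blind forecast of 1.98 Å for C6-C8 at the transition state was 0.16 Å too short. The other side of the bridge shows a C8-C9 distance of 1.93 Å.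

And where is the proton? You find an O3-H4 distance of 1.57 Å, while its old partner keeps an O4-H4 distance of 1.05 Å. The forecast of 1.22 Å for O3-H4 was 0.35 Å too short.

How high is the climb? A word on conventions comes with that question: what follows is electronic energy at M06-2X/def2-TZVP on geometries from B3LYP-D3(BJ)/def2-SVP in the gas phase wherever nothing else is named, with each barrier counted from the minimum at the reactant end of the path. The rearrangement has a 44.5 kcal/mol barrier in electronic energy above the minimum at the reactant end of the path at M06-2X/def2-TZVP//B3LYP-D3(BJ)/def2-SVP in the gas phase. For the energy, then: the blind forecast of 38.0 kcal/mol for the barrier in electronic energy above the minimum at the reactant end of the path at M06-2X/def2-TZVP//B3LYP-D3(BJ)/def2-SVP in the gas phase was 6.5 kcal/mol too low. Between the two ends the calculation finds a -2.8 kcal/mol reaction energy in electronic energy between the minima at the two ends of the path at M06-2X/def2-TZVP//B3LYP-D3(BJ)/def2-SVP in the gas phase.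

How far has each bond come at the top? You need to know what is being counted: charges are IAO charges and bond orders are Wiberg bond orders in the IAO basis, at B3LYP-D3(BJ)/def2-SVP. For the carbon shift, C6-C8 has made 72% of its change in bond order at the transition state, and C8-C9 has made 44% of its change in bond order. For the proton, O4-H4 has made 25% of its change in bond order, and O3-H4 has made 24% of its change in bond order. Over the whole set, the four forming and breaking bonds have made 41% of their change in bond order on average. That brings you to the position of the saddle point on the path, where the blind forecast that the transition state would be central holds: this is a central transition state.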